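Look first at what hangs on the reacting atoms in `C[C:8]#[N+:9][S-:1].O=C/[CH:3]=[CH:5]/c1ccco1>>C[C:8]1=[N:9][S:1][C@@H:5](c2ccco2)[C@@H:3]1C=O`: C8 of the nitrile sulfide carries a methyl group, C3 of the alkene carries an aldehyde group and one hydrogen, and C5 carries one hydrogen and a furan ring, attached through the ring carbon next to the furan oxygen. As drawn, from left to right, this step is a 1,3-dipolar cycloaddition of a nitrile sulfide to an alkene.

The left side holds two molecules. One is a short chain of the methyl group, C8, N9 and S1, drawn with a triple bond between C8 and N9, a positive formal charge on N9 and a negative formal charge on S1. The other is an aldehyde with a trans double bond between C3 and C5. The right side holds one neutral molecule, built around a five-membered ring of C8, N9, S1, C5 and C3. Two new bonds close that ring: C8-C3 forms and S1-C5 forms. C3-C5 drops to a single bond. C8-N9 is triple on the left and double on the right. Both formal charges are gone from the drawing of the product. C3 and C5 are stereocentres there, each drawn with a defined configuration.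

A reaction energy is the difference between the separate, relaxed molecules of the two sides; electronic energies in the gas phase are used throughout; only the level of the energy changes: the geometries are those of B3LYP-D3(BJ)/def2-SVP. This step's reaction energy is -22.4 kcal/mol at B3LYP/def2-SVP and -31.9 kcal/mol at B3LYP-D3(BJ)/def2-SVP: the reaction energy shifts by -9.5 kcal/mol. In this class, with 792 steps counted, the shift has its median at -10.1 kcal/mol; -11.9 kcal/mol to -8.1 kcal/mol holds eight of ten; among those counted, this step lies inside that span. For a further step of this class, its reaction energy at B3LYP/def2-SVP less 10.1 kcal/mol stands for the one at B3LYP-D3(BJ)/def2-SVP, usually to within 2.0 kcal/mol, that span's farthest reach from its median; it is the shift's spread that the margin measures: how near either level comes to the true value is another matter. This step by the rule: -22.4 kcal/mol less 10.1 kcal/mol comes to -32.5 kcal/mol, where B3LYP-D3(BJ)/def2-SVP gives -31.9 kcal/mol, a gap of 0.6 kcal/mol, inside the margin.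

How often such an estimate holds was counted on some computed cases of the class; for further cases it may hold less often.

With the geometries unchanged, a better level, ωB97M-V/def2-TZVP, gives this step a reaction energy of -41.4 kcal/mol.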